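How high is the barrier for opening this ring, `C[C:4]1(C)[O:9][CH:1]=[C:8]1Oc1ccccc1>>C[C:4](C)=[C:8](Oc1ccccc1)[CH:1]=[O:9]`, and how much does the number depend on the level of theory?

Let us start with the bonds. O9-C4 has to break, and as drawn no new link appears between atoms that were apart. Now look at the drawn lines around the ring: O9-C1 rises to a double bond, C8-C4 rises to a double bond, and C1-C8 drops to a single bond.

Next, read the left side atom by atom. The ring has four members: O9, C1, C8 and C4. C4 carries two methyl groups, C8 carries the phenoxy group, and C1 carries one hydrogen. On the right the ring is gone: C1 and O9 make up an aldehyde group, C8 still holds the phenoxy group, and C4 with its methyl groups is joined to C8 in an alkene. The step drawn here, read from left to right, is a four-electron ring opening of a 2H-oxete.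

The saddle point between these two ends and the minima on both sides were optimised at B3LYP-D3(BJ)/def2-SVP. Those structures were then kept, and PBE0-D3(BJ)/def2-TZVP and ωB97M-V/def2-TZVP each enter as single points on them. Two questions are open. What does going from the geometry's own level to each of the other two do to the barrier? And what barrier stands at each level?

One convention for the numbers: what follows is electronic energy at B3LYP-D3(BJ)/def2-SVP in the gas phase wherever nothing else is named, with each barrier counted from the reactant at its lowest located minimum. Take the shifts in the order just named. From B3LYP-D3(BJ)/def2-SVP to PBE0-D3(BJ)/def2-TZVP//B3LYP-D3(BJ)/def2-SVP the barrier, counted from the reactant at its lowest located minimum, rises by 2.7 kcal/mol; both barriers are in electronic energy in the gas phase. Next in that order, from B3LYP-D3(BJ)/def2-SVP to ωB97M-V/def2-TZVP//B3LYP-D3(BJ)/def2-SVP the barrier, counted from the reactant at its lowest located minimum, rises by 3.7 kcal/mol; both barriers are in electronic energy in the gas phase.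

Now the barriers themselves, in the same order. The calculation gives the step a barrier above the reactant at its lowest located minimum, in electronic energy at B3LYP-D3(BJ)/def2-SVP in the gas phase that comes to 24.8 kcal/mol. The first single point gives a barrier above the reactant at its lowest located minimum, in electronic energy at PBE0-D3(BJ)/def2-TZVP//B3LYP-D3(BJ)/def2-SVP in the gas phase that comes to 27.5 kcal/mol. The second gives a barrier above the reactant at its lowest located minimum, in electronic energy at ωB97M-V/def2-TZVP//B3LYP-D3(BJ)/def2-SVP in the gas phase that comes to 28.5 kcal/mol.

Where does the open chain lie relative to the ring? The optimised minima themselves give a reaction energy of -29.8 kcal/mol between the reactant and the product, each at its lowest located minimum, in electronic energy at B3LYP-D3(BJ)/def2-SVP in the gas phase. The first single point on those minima gives a reaction energy of -24.9 kcal/mol between the reactant and the product, each at its lowest located minimum, in electronic energy at PBE0-D3(BJ)/def2-TZVP//B3LYP-D3(BJ)/def2-SVP in the gas phase. The second gives a reaction energy of -25.2 kcal/mol between the reactant and the product, each at its lowest located minimum, in electronic energy at ωB97M-V/def2-TZVP//B3LYP-D3(BJ)/def2-SVP in the gas phase.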